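`CC(C)c1ccc(/[N:1]=[CH:6]/[C:5](C)=[N+:2]=[N-:4])cc1`

Which bonds have to be made and broken among N1, N4, C6 and C5 in `CC(C)c1ccc(/[N:1]=[CH:6]/[C:5](C)=[N+:2]=[N-:4])cc1>>CC(C)c1ccc(-[n:1]2[cH:6][c:5](C)[n:2][n:4]2)cc1`?

As drawn, from left to right, this step is a ring closure of an alpha-diazoimine to a 1,2,3-triazole.

How many bonds are made? One: N1-N4 forms. The drawing marks no bond that breaks outright.

What happens along the atoms that lie between N1 and N4? There the drawn bond orders change. N1-C6 drops to a single bond, C6-C5 rises to a double bond, and C5-N2 drops to a single bond.

What sits at each of these atoms in the reactant? The reactant is an open chain of five reacting atoms: N1, C6, C5, N2, N4. N1 carries the para-isopropylphenyl group and is double-bonded to C6. C6 bears one hydrogen and has a single bond to C5. C5 bears a methyl group and is double-bonded to N2, the central atom of the diazo group. N2 carries a formal positive charge, and the terminal atom N4 carries a formal negative charge.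

What is new in the product? The N1-N4 bond closes a five-membered ring. N1 now bears the aryl group beside its two ring bonds, N4 is bonded to both N1 and N2, and neither N2 nor N4 carries a formal charge.

The two barriers are taken from the minimum at the reactant end of the path; one level serves throughout, B3LYP-D3(BJ)/def2-SVP in the gas phase, for geometries and harmonic frequencies too; in this class one molecule passes through the saddle point. Zero-point energy is what a molecule's vibrations keep at absolute zero; a barrier takes in its change from starting point to saddle point. This step's barrier is 6.6 kcal/mol in electronic energy and 6.4 kcal/mol with zero-point energy: a correction of -0.2 kcal/mol. -0.2 kcal/mol is the median correction over 38 of the class's steps, and -0.3 kcal/mol to -0.1 kcal/mol holds four in five of them; the step told here lies inside that range. On a further step of the class take 0.2 kcal/mol off the electronic barrier and keep a margin of 0.1 kcal/mol: that held in at least four of five counted steps. 6.6 kcal/mol less 0.2 kcal/mol leaves 6.4 kcal/mol; computed: 6.4 kcal/mol; the gap, 0.0 kcal/mol, lies inside the margin.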